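`C/[N:9]=[C:5](/N)[C:2](=O)[C:4](=O)[OH:3]`

Two bonds have to break, O3-H3 and C4-C2, and one bond, N9-H3, forms. The starting molecule is `C/[N:9]=[C:5](/N)[C:2](=O)[C:4](=O)[OH:3]`. The acid hydrogen H3 sits on O3, O3 is bonded to the carboxyl carbon C4, C4 to the ketone carbon C2, C2 to the amidine carbon C5, and C5 is doubly bonded to N9, which carries a methyl group.

What is left when these bonds have changed? C4 and O3 leave as `O=[C:4]=[O:3]`, in which C4-O3 rises to a double bond. The remaining fragment is `C[NH:9][C:5](N)=[C:2]=O`: C2-C5 rises to a double bond, C5-N9 drops to a single bond, and N9 now holds the former H3.

What shape does the saddle point take? The chain H3, O3, C4, C2, C5, N9 closes on itself through the new N9-H3 contact, so the reacting atoms form a ring of six atoms at the transition state. The saddle point and the minima on both sides of it were optimised at B3LYP-D3(BJ)/def2-SVP in the gas phase.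

How high is the climb to that ring, and how does the number depend on the level at which the energy is evaluated? A convention is needed before any energy is named: barriers are counted from the minimum at the reactant end of the path; unless something else is named they are given in electronic energy, in the gas phase, at B3LYP-D3(BJ)/def2-SVP.

What does a change of level do to the barrier? For the M06-2X calculation, in electronic energy in the gas phase, the change from B3LYP-D3(BJ)/def2-SVP to M06-2X/def2-TZVP//B3LYP-D3(BJ)/def2-SVP raises the barrier, counted from the minimum at the reactant end of the path, by 5.0 kcal/mol.

And for the other single-point level? The calculation finds that in electronic energy in the gas phase, the change from B3LYP-D3(BJ)/def2-SVP to ωB97M-V/def2-TZVP//B3LYP-D3(BJ)/def2-SVP raises the barrier, counted from the minimum at the reactant end of the path, by 4.0 kcal/mol.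

What, then, are the barriers themselves, taken in the same order of levels? Keeping the structures of the saddle point and of the minima on both sides as B3LYP-D3(BJ)/def2-SVP gave them, the barrier in electronic energy above the minimum at the reactant end of the path in the gas phase is 24.1 kcal/mol at B3LYP-D3(BJ)/def2-SVP, 29.1 kcal/mol at M06-2X/def2-TZVP and 28.1 kcal/mol at ωB97M-V/def2-TZVP.

Where does the product end of the path lie relative to the reactant end? With the geometry's own level the step has a 3.2 kcal/mol reaction energy in electronic energy between the minima at the two ends of the path at B3LYP-D3(BJ)/def2-SVP in the gas phase.

The next level yields a 3.1 kcal/mol reaction energy in electronic energy between the minima at the two ends of the path at M06-2X/def2-TZVP//B3LYP-D3(BJ)/def2-SVP in the gas phase.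

The remaining level gives the step a 3.6 kcal/mol reaction energy in electronic energy between the minima at the two ends of the path at ωB97M-V/def2-TZVP//B3LYP-D3(BJ)/def2-SVP in the gas phase.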